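`CC(=O)[C:2]1=[CH:9][C@H:5](c2ccccc2)[S:8](=O)(=O)[CH2:6]1`

Which bonds change when this ring gives up sulfur dioxide, and how high is the barrier?

An acetyl group sits on C2 and a phenyl group on C5 in the reaction as drawn: `CC(=O)[C:2]1=[CH:9][C@H:5](c2ccccc2)[S:8](=O)(=O)[CH2:6]1>>CC(=O)[C:2](/[CH:9]=[CH:5]/c1ccccc1)=[CH2:6].O=[S:8]=O`. The step drawn here, read from left to right, is a cheletropic loss of sulfur dioxide from a 3-sulfolene to a diene.

Let us go round the ring of the reactant, `CC(=O)[C:2]1=[CH:9][C@H:5](c2ccccc2)[S:8](=O)(=O)[CH2:6]1`, one atom at a time. It has five members: C2, C9, C5, S8 and C6. C2 and C9 share the one carbon-carbon double bond of the ring. C2 carries the acetyl group, and C9 carries one hydrogen. C5 is a stereocentre as drawn: it bears the phenyl group and one hydrogen, and it is bonded to C9 and to S8. S8 is the sulfur of the sulfone group, with two oxygens on it. Its other ring neighbour is C6, a methylene carbon, and C6 closes the ring by its bond to C2.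

Now the changes. Two bonds break, C5-S8 and C6-S8, and these are the two bonds that hold the sulfur in the ring. S8 leaves with both of its oxygens as `O=S=O`. C5-C9 rises to a double bond, C2-C6 rises to a double bond, and C9-C2 drops to a single bond.

The five-membered ring is gone from `[CH2:6]=[C:2](/[CH:9]=[CH:5]/c1ccccc1)C(C)=O`. New in it are two carbon-carbon double bonds joined through C9-C2. C6 is now a terminal methylene carbon, C2 still bears the acetyl group, and C5 bears the phenyl group trans to C2 across C5-C9.

Barriers from the reactant at its lowest located minimum, in electronic energy, in the gas phase, on geometries optimised at B3LYP-D3(BJ)/def2-SVP.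

This step's barrier is 13.0 kcal/mol at B3LYP/def2-SVP and 14.1 kcal/mol at B3LYP-D3(BJ)/def2-SVP: it moves by +1.1 kcal/mol.

That move has a median of 0.0 kcal/mol in its class (477 steps computed alike) and runs from -1.0 kcal/mol to +1.1 kcal/mol in eight of ten: this step lies at the upper edge of that span.

The class's median move, 0.0 kcal/mol, is small: what counts on a next step of this class computed alike is the allowance: the barrier at B3LYP/def2-SVP with the median added came within 1.1 kcal/mol of the barrier at B3LYP-D3(BJ)/def2-SVP in eight of ten or more of these steps.

On this step itself 13.0 kcal/mol with the median added gives 13.0 kcal/mol, 1.1 kcal/mol from the 14.1 kcal/mol at B3LYP-D3(BJ)/def2-SVP: within that allowance. This step's barrier is better taken from ωB97M-V/def2-TZVP, which on the same geometries gives 28.0 kcal/mol.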